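The step as drawn is `CC(C)[C:3](=[O:1])[N:9](C)[SiH:6](C)C>>CC(C)/[C:3]([O:1][SiH:6](C)C)=[N:9]\C`. On the left, the reacting carbon C3 carries an isopropyl group, joined through that group's methine carbon, a double bond to the oxygen O1, and a single bond to the nitrogen N9. N9 carries a methyl group and the silicon atom Si6, and Si6 in turn carries one hydrogen and two methyl groups, which makes it a dimethylsilyl group. The reactant is an amide with this silyl group on its nitrogen. As drawn, from left to right, this step is a 1,3-shift of a silyl group from nitrogen to oxygen. Four atoms take part: Si6, N9, C3 and O1. N9, C3 and O1 make an open chain with C3 in its middle, and this chain is present on both sides of the arrow. Si6 is bonded to one end of the chain in the reactant and to the other end in the product. At silicon, Si6-N9 breaks and Si6-O1 forms. Within the chain, C3-O1 drops to a single bond and N9-C3 rises to a double bond. New in the product are an oxygen that bears silicon and a carbon-nitrogen double bond, with N9 bearing its methyl group besides C3. As drawn, that double bond has a fixed arrangement: the methyl group on N9 stands opposite O1 and on the same side as the isopropyl group. The isopropyl group, the methyl group on N9, and the hydrogen and two methyl groups on Si6 are attached in the same way on both sides, and none of their bonds is among those that change. Both structures are neutral, with no formal charge drawn on any atom, and the two are isomers. Counted from the reactant at its lowest located minimum: electronic energies, gas phase, geometries from B3LYP-D3(BJ)/def2-SVP throughout. 14.9 kcal/mol at B3LYP-D3(BJ)/def2-SVP, 14.3 kcal/mol at B3LYP-D3(BJ)/def2-TZVP: this step's barrier moves by -0.6 kcal/mol between the two. For that change the class's median is -0.5 kcal/mol over 77 steps computed alike; eight of ten lie between -0.9 kcal/mol and -0.1 kcal/mol; this step lies inside that span. A next step of this class computed alike: its barrier at B3LYP-D3(BJ)/def2-SVP plus the class's median, give or take 0.4 kcal/mol, is what to expect at B3LYP-D3(BJ)/def2-TZVP: it held in eight of ten or more of these steps. Held against this step: the sum, 14.4 kcal/mol, lies 0.1 kcal/mol from the barrier at B3LYP-D3(BJ)/def2-TZVP, 14.3 kcal/mol: inside the allowance.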